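Which groups sit on the reacting atoms of `Clc1ccc([C@@H:7]([CH:9]=[CH2:8])[S:2][C:3]#[N:1])cc1`? C7 carries one hydrogen, a para-chlorophenyl ring, the vinyl group made of C9 and C8, and the sulfur S2. It is a stereocentre as drawn. S2 is bonded to C3, and C3 is joined to N1 by a triple bond. C8 is a methylene end, and a chain of six atoms runs from N1 through C3, S2, C7 and C9 to C8.

What stands on the other side? The product is `Clc1ccc(/[CH:7]=[CH:9]\[CH2:8][N:1]=[C:3]=[S:2])cc1`.

The step drawn here, read from left to right, is a [3,3]-sigmatropic rearrangement of an allylic cyanate or thiocyanate to an isocyanate or isothiocyanate.

Which bonds are new on the product side, and which are gone? N1-C8 forms, between the nitrogen and the methylene end. S2-C7 breaks, and S2 stays bonded to C3.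

What becomes of the bonds in between? C3-S2 rises to a double bond and N1-C3 drops to a double bond. C7-C9 rises to a double bond and C9-C8 drops to a single bond.

What sits at C7 and C8 in the product? C7 is an alkene carbon bearing the aryl ring and one hydrogen, and it is no stereocentre. The new alkene is drawn cis, with the ring and C8 on the same side. C8 is a methylene group between C9 and N1.

A reaction energy is the difference between the reactant and the product, each at its lowest located minimum; the energies are electronic, in the gas phase; only the level of the energy changes: the geometries are those of B3LYP-D3(BJ)/def2-SVP.

The reaction energy of this step is -14.9 kcal/mol at B3LYP-D3(BJ)/def2-SVP, -5.7 kcal/mol at ωB97M-V/def2-TZVP, a shift of +9.2 kcal/mol.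

Over 378 counted steps of this class, shifts run from +2.3 kcal/mol to +8.8 kcal/mol in eight cases of ten, with a median of +5.6 kcal/mol; this step is among those counted and lies over that span.

On a further step of the class, its reaction energy at B3LYP-D3(BJ)/def2-SVP plus 5.6 kcal/mol stands for the one at ωB97M-V/def2-TZVP, usually to within 3.3 kcal/mol (how far the span above reaches from its median); it is the shift's spread that the margin measures: how near either level comes to the true value is another matter.

On this step: -14.9 kcal/mol plus 5.6 kcal/mol gives -9.3 kcal/mol; at ωB97M-V/def2-TZVP the calculation gives -5.7 kcal/mol, a gap of 3.6 kcal/mol, outside the margin.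

How often such an estimate holds was counted on some computed cases of the class; for further cases it may hold less often.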